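Which groups sit on or next to the reacting atoms of `Clc1ccc([N:4]=[N+:6]=[N-:9])cc1.CC(=O)[C:1]#[CH:3]>>CC(=O)[c:1]1[n:4](-c2ccc(Cl)cc2)[n:6][n:9][cH:3]1`?

As drawn, from left to right, this step is a 1,3-dipolar cycloaddition of an azide to an alkyne.

What does the azide `[N-:9]=[N+:6]=[N:4]c1ccc(Cl)cc1` bring? Its chain of three nitrogens runs N4, N6, N9. N4 carries a benzene ring, and a chlorine atom stands para to N4 on that ring. N6 is drawn with a formal positive charge, and N9, at the open end of the chain, with a formal negative charge. N9 carries no substituent.

What does the alkyne `[CH:3]#[C:1]C(C)=O` bring? Its triple bond is C1-C3. C1 carries an acetyl group, so a carbonyl carbon with its methyl group stands directly next to this reacting atom. C3 carries a hydrogen atom.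

Which atoms are joined? Two bonds form. N4-C1 forms between the nitrogen that bears the aryl group and the carbon that bears the acetyl group. N9-C3 forms between the open end of the azide and the carbon that bears the hydrogen atom.

What does the product `CC(=O)[c:1]1[cH:3][n:9][n:6][n:4]1-c1ccc(Cl)cc1` look like? It holds a five-membered ring of three nitrogens and two carbons, in the order C1, N4, N6, N9, C3. The acetyl and chlorophenyl groups stand on neighbouring ring atoms, while N6 and N9 bear no substituent. C1-C3 and N6-N9 are both ring bonds here, and the product is drawn with no formal charges.

The structures are the gas-phase ones throughout, and a solvent model is laid on them in single-point calculations; barriers are told in electronic energy, at B3LYP-D3(BJ)/def2-SVP; barriers are heights above the separated molecules.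

This step's barrier is 10.4 kcal/mol in the gas phase and 11.6 kcal/mol in a conductor-like polarizable continuum model of toluene: a change of +1.2 kcal/mol.

Looking at all 486 counted steps of this class, the barrier shifts by a median of +1.1 kcal/mol, in eight of ten steps by +0.6 kcal/mol to +1.7 kcal/mol; this step belongs to those counted and lies within that span.

Where a further step of this class comes in, the barrier in the conductor-like model of toluene is estimated as the one in the gas phase plus 1.1 kcal/mol; that estimate has a margin of 0.6 kcal/mol (so far does the span reach from its median); the margin is as wide as the shift scatters in the class and says nothing of a model's accuracy; more than half of the median shift is margin here (0.6 kcal/mol of 1.1 kcal/mol): the direction carries to a further step, the size much less so.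

For the step at hand, 10.4 kcal/mol plus 1.1 kcal/mol gives 11.5 kcal/mol; the barrier computed in the conductor-like model of toluene is 11.6 kcal/mol; the two lie 0.1 kcal/mol apart, inside the margin; without the 1.1 kcal/mol of the rule the gap is 1.2 kcal/mol.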